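Let us begin with what the forecaster had in front of it. It was given the structures, the bonds that change, the level and the medium, and it saw no number of the calculation. So we put on the board only what it could see, the reaction as drawn: `CCO[C@@H:2]([CH:7]=[CH2:5])[O:3][C:4](C(F)(F)F)=[NH:8]>>CCO/[CH:2]=[CH:7]\[CH2:5][NH:8][C:4](C(F)(F)F)=[O:3]`.

As drawn, from left to right, this step is a [3,3]-sigmatropic rearrangement of an allylic imidate to an amide (the Overman type).

Let us read the reactant slowly, atom by atom. C2 carries the ethoxy group, the oxygen O3 and the alkene arm, which runs through C7 to the methylene end C5. O3 links C2 to C4. C4 carries the trifluoromethyl group and a double bond to N8. Now the product. N8-C5 forms and O3-C2 breaks. C2-C7 rises to a double bond, and C7-C5 drops to a single bond. At the other end of the chain, C4-O3 rises to a double bond and N8-C4 drops to a single bond. The ethoxy group stays on C2 throughout, and the trifluoromethyl group stays on C4.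

What can a chemist do with this and no computer? The forecaster started from the ethoxy group on C2. It reasoned that this group would stabilize positive character at C2 as the bond to O3 lengthened. It also reasoned that the trifluoromethyl group would draw density from the imidate and make O3 a better partner for departure. The forecaster pictured O3-C2 stretched well beyond a normal single bond. It expected N8-C5 to be longer still and only weakly formed. The forecaster argued that the strong pull from imidate to amide would keep the transition state from being late. It expected a transition state roughly central between reactant and product. The forecaster concluded that the barrier should be noticeably lower than for a plain allylic imidate.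

Now we go to the saddle point itself. The calculation locates it with a single imaginary frequency of 287i cm-1, and the path has a single stage. The reacting atoms form a ring of six atoms, in a chair.

We take the new bond to begin with. Its final state is an N8-C5 distance of 1.46 Å at the product end of the path. At the saddle point the optimised structure has an N8-C5 distance of 2.36 Å at the transition state. The forecast of 2.28 Å for N8-C5 proved 0.08 Å too short, which counts as a hit.

Then we turn to the bond that goes. It starts from an O3-C2 distance of 1.46 Å at the reactant end of the path. The saddle point carries an O3-C2 distance of 2.12 Å at the transition state. The forecast of 2.05 Å for O3-C2 proved 0.07 Å too short, which counts as a hit.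

Distances are one measure, and we want a second one on the board. By bond order is meant the Wiberg bond order in the IAO basis, by charge the IAO charge, at B3LYP-D3(BJ)/def2-SVP. For the two main bonds the saddle point has a bond order of 0.22 for N8-C5 at the transition state and a bond order of 0.25 for O3-C2. Around C4 we find a bond order of 1.39 for C4-O3 and a bond order of 1.58 for N8-C4. Along the alkene arm we find a bond order of 1.29 for C2-C7 and a bond order of 1.61 for C7-C5.

How far has each of the two main bonds come? N8-C5 has covered 22% of the way to its product bond order. Likewise, O3-C2 has covered 71% of the way to its product bond order. On average the two forming and breaking bonds stand at 47% of their change in bond order. The blind forecast that the transition state would be central holds: the transition state is central.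

Two further questions concern the motion along the path. For the sequence, along the path O3-C2 changes before N8-C5. For the imaginary mode itself, of the stretching of the two forming and breaking bonds in the imaginary mode, N8-C5 makes up 56%.

That leaves the energies, which we have kept for the end of the board. The level is ωB97M-V/def2-TZVP//B3LYP-D3(BJ)/def2-SVP in the gas phase, the energies are given in electronic energy with zero-point energy and a barrier is counted from the reactant at its lowest located minimum, unless something else is named. For the whole step the calculation gives a reaction energy that comes to -16.0 kcal/mol between the reactant and the product, each at its lowest located minimum, in electronic energy with zero-point energy at ωB97M-V/def2-TZVP//B3LYP-D3(BJ)/def2-SVP in the gas phase.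

Next we write down what two continuum treatments do to the climb. The barrier, counted from the reactant at its lowest located minimum, falls by 2.1 kcal/mol on the way from the gas phase into the SMD (solvation model based on density) continuum model of toluene, at B3LYP-D3(BJ)/def2-SVP, in electronic energy. The barrier, counted from the reactant at its lowest located minimum, falls by 3.7 kcal/mol on the way from the gas phase into the SMD (solvation model based on density) continuum model of acetonitrile, at B3LYP-D3(BJ)/def2-SVP, in electronic energy.

Last comes the height of the climb itself: one set of structures, the saddle point and the minima on both sides as optimised at B3LYP-D3(BJ)/def2-SVP, gives a barrier in electronic energy with zero-point energy above the reactant at its lowest located minimum in the gas phase of 22.1 kcal/mol at B3LYP-D3(BJ)/def2-SVP, 21.4 kcal/mol at B3LYP-D3(BJ)/6-31G(d), 29.7 kcal/mol at M06-2X/def2-TZVP, 25.8 kcal/mol at ωB97X-D/6-311+G(d,p) and 27.4 kcal/mol at ωB97M-V/def2-TZVP. The blind forecast of 22.0 kcal/mol for the barrier in electronic energy with zero-point energy above the reactant at its lowest located minimum at ωB97M-V/def2-TZVP//B3LYP-D3(BJ)/def2-SVP in the gas phase proved 5.4 kcal/mol too low.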